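A: The bonds to make in `n1(cnnc1)-c1ccc(cc1)/[CH:2]=[CH:9]/C(=O)C=C(SC)SC.[CH:8]1=[CH:5][CH:6]=[CH:1]C1>>c1(ccc(cc1)[C@@H:2]1[C@@H:9](C(C=C(SC)SC)=O)[C@H:8]2[CH:5]=[CH:6][C@@H:1]1C2)-n1cnnc1` are C2-C1 and C9-C8. C9-C2 falls to a single bond, C1-C6 and C5-C8 drop to single bonds, and C6-C5 rises to a double bond.

B: What kind of step is that?

A: This is a Diels-Alder reaction.

B: What sits on the reacting atoms?

A: C9 carries the carbonyl carbon, and beyond the carbonyl stands a double bond to a carbon with two methylthio groups. C2 carries a benzene ring, which has a triazole ring at its para position. C1 and C8 are the ring carbons next to the methylene group of the cyclopentadiene, and in the product that methylene bridges them.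

B: Then the two alkene carbons bear different groups. Which new bond is the shorter one at the transition state, the one at the aryl-bearing C2 or the one at the carbonyl-bearing C9?

A: C2-C1 at the transition state, 2.12 Å, is shorter than C9-C8, 2.29 Å.

B: And the bond orders of those two?

A: In what follows, Wiberg bond orders and charges were taken from GFN2-xTB. The forming bonds show C2-C1 with a bond order of 0.36 at the transition state and C9-C8 with a bond order of 0.27.

B: What about the double bonds of the reactants, and the bond between them in the ring?

A: On the substrate side the transition state has C9-C2 with a bond order of 1.41 in the transition state. In the cyclopentadiene ring it has C1-C6 with a bond order of 1.44, C6-C5 with a bond order of 1.40 and C5-C8 with a bond order of 1.48.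

B: Which partner gives electrons?

A: The cyclopentadiene has given up electron density at the transition state, and the substrate has taken up electron density at the saddle point.

B: How high does the barrier lie?

A: Geometries and energies come from OrbMol v2, a neural network potential. The potential imitates ωB97M-V with def2-TZVPD. Geometries and energies both carry a correction from a small network trained on related steps at the potential's target DFT level. Throughout, gas-phase electronic energy is meant, measured from the two partners' complex. For this step the computation returns an activation barrier of 18.2 kcal/mol. One arrangement and conformer of the partners was followed, and a lower one may exist.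

B: And where does the product lie?

A: For the product side there is a -19.8 kcal/mol reaction energy between the two end minima. The carbonyl group on the alkene lies under the diene (endo), and the other approach is not told here.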